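`c1ccc(-[c:6]2[n:7][n:5][cH:3][n:11][n:8]2)nc1.C[C:4]#[CH:10]>>C[C:4]1=[CH:10][C@H:3]2[N:5]=[N:7][C@:6]1(c1ccccn1)[N:8]=[N:11]2`

`Br[c:6]1[n:7][n:5][cH:3][n:11][n:8]1.C[C:4]#[CH:10]>>C[C:4]1=[CH:10][C@H:3]2[N:5]=[N:7][C@:6]1(Br)[N:8]=[N:11]2`

Taken from left to right as drawn, each of the two reactions is a Diels-Alder reaction of an azine with an alkyne.

The two members differ in a single group: C6 carries a 2-pyridyl group in the 2-pyridyl member and a bromine atom in the bromo member. On the left-hand side of each reaction stand two molecules: a six-membered ring of four nitrogen atoms and the two carbon atoms C3 and C6, and the alkyne, whose C4 carries a methyl group and whose C10 carries a hydrogen atom. The right-hand side holds one bicyclic molecule, in which C3 and C6 are the bridgeheads and three bridges of two atoms each span them: N7 and N5, N8 and N11, C4 and C10. C6-C4 and C3-C10 are the two new bonds of the right-hand side. No pair of atoms bonded on the left-hand side is parted on the right-hand side. C4-C10 drops to a double bond from the triple bond of the alkyne. In the ring, C6-N7, C6-N8, N5-C3 and N11-C3 each drop to a single bond. N7-N5 and N8-N11 each rise to a double bond. The changed group stands directly on C6, an atom whose bonds change: on the left-hand side C6 is a ring carbon, and on the right-hand side it is a bridgehead bonded to the group, N7, N8 and C4.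

The structures of reactants and products were optimised once, at B3LYP-D3(BJ)/def2-SVP, and both levels use them; a difference of 1.0 kcal/mol or less is too close to call; above that, the lower reaction energy is the more negative or less positive one; the four reaction energies are electronic energies, computed for the gas phase; either member's reaction energy is a difference between the separate, relaxed molecules of the two sides: right-hand side less left-hand side. The 2-pyridyl member's reaction energy at B3LYP/def2-SVP amounts to -30.3 kcal/mol, the bromo member's to -31.5 kcal/mol: a difference of 1.2 kcal/mol, and the bromo member lies lower. Taken at B3LYP-D3(BJ)/def2-SVP, the reaction energy is -39.5 kcal/mol in the 2-pyridyl member's case and -39.8 kcal/mol in the bromo member's; the two differ by 0.3 kcal/mol: too close to call. The difference, the bromo member's reaction energy less the 2-pyridyl member's, is itself a reaction energy: that of a formal exchange, the bromo member's reaction run forwards and the 2-pyridyl member's run backwards. On going from B3LYP/def2-SVP to B3LYP-D3(BJ)/def2-SVP the reaction energy of the 2-pyridyl member shifts by -9.2 kcal/mol, the one of the bromo member by -8.3 kcal/mol; the difference reads -1.2 kcal/mol at B3LYP/def2-SVP and -0.3 kcal/mol at B3LYP-D3(BJ)/def2-SVP and so changes by 0.9 kcal/mol. For this class the count runs over 100 pairs, which draw on 84 reactions: this change of level shifts a reaction energy by 8.2 kcal/mol and the difference within a pair by 0.9 kcal/mol, median sizes; in eight pairs out of ten the difference changes by at most 2.0 kcal/mol; ranking is possible at B3LYP/def2-SVP for 85 pairs: at B3LYP-D3(BJ)/def2-SVP the ranking comes out the same in 81, opposite in none, too close to call in 4; this pair was itself counted for the class. For one more pair from the class, carry the difference at B3LYP/def2-SVP over unchanged; eight times out of ten the difference at B3LYP-D3(BJ)/def2-SVP lies within 2.0 kcal/mol of that; of the 85 ranked pairs the ranking survives in 81; a difference changes by 0.9 kcal/mol in the median, a reaction energy on its own shifts by 8.2 kcal/mol: at least twice as much; what is measured is the change of level, not the error of either level. Carried over unchanged, this pair's difference would be off by 0.9 kcal/mol, within the 2.0 kcal/mol allowed; and a ranking is possible at B3LYP/def2-SVP (the bromo member lower) but not at B3LYP-D3(BJ)/def2-SVP.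

How often such an estimate holds was counted on some computed cases of the class; for further cases it may hold less often.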